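`[C@:4]1([O:1]C(=O)N([C@H](C)c2ccccc2)C1=O)([C:6]([NH:2][c:5]1c(cccc1)Cl)=[O:7])Cc1ccccc1`

The core is a five-membered ring that runs through the ring oxygen O1, the quaternary carbon C4 and the ring nitrogen, with a carbonyl carbon on each side of that nitrogen. The ring nitrogen carries a phenylethyl group, and C4 carries a benzyl group and the amide carbon C6, which bears O7 and N2. N2 holds H2 and C5, and C5 belongs to a benzene ring with chlorine on the carbon beside it. Here is the drawing: `[C@:4]1([O:1]C(=O)N([C@H](C)c2ccccc2)C1=O)([C:6]([NH:2][c:5]1c(cccc1)Cl)=[O:7])Cc1ccccc1`

The axis to watch is C6-N2, the link between the amide carbon and the aryl nitrogen. What happens here is a turn about the bond from carbon to nitrogen in an N-aryl amide. The work came in order: a forecast from the drawing alone, then the calculation. A neural network potential named OrbMol v2 gave the energies and structures.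

The forecaster read the start as the usual trans secondary amide, with C5 beside O7, the aryl ring anti to the quaternary carbon, and H2 aimed at O1 or a ring carbonyl while also sitting near the ortho chlorine, gaining weak help from both sides with the ring roughly coplanar with the amide. The end state, the forecaster judged, put H2 beside O7 and pushed the chloroaryl ring against C4 with its benzyl group and dione ring, forcing the ring out of plane, costing conjugation and the internal hydrogen bonds, and swelling the plain cis penalty. The barrier, in this thinking, came from breaking the donation of the nitrogen lone pair into the C6-O7 carbonyl. An aryl group on nitrogen competed for that lone pair and lowered the barrier against an alkyl amide, while the electron-poor acyl carbon, attached through C4 to an oxygen and a carbonyl, strengthened donation and raised it a little. Crowding in the planar start took a little off, and loss of the hydrogen bonds added cost on the way up. At the saddle the forecaster pictured nitrogen going pyramidal and the partial double bond vanishing, with C6-N2 stretching.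

The zero is the first minimum, in gas-phase electronic energy, except where stated. The calculation puts the turn at a saddle point 15.9 kcal/mol above the start in electronic energy. The path started from one initial conformer. The thermal treatment gives a barrier of 15.5 kcal/mol in free energy at 298 K, low modes treated after Grimme. The guess for the barrier in electronic energy, 18.0 kcal/mol, turned out 2.1 kcal/mol too high. The end lies 4.2 kcal/mol above the start in electronic energy. The free energy of the step at 298 K comes to 4.6 kcal/mol. That leaves 11.7 kcal/mol in electronic energy for the reverse step. The guess for end minus start in electronic energy, 7.0 kcal/mol, lay 2.8 kcal/mol too high.

The potential was trained to match ωB97M-V/def2-TZVPD. C5 and H2 trade places: C5 is on the side of O7 in the starting form, H2 in the final form. The dihedral angle O7-C6-N2-H2 is about -175° in the starting form, 65° at the top of the barrier and about 5° in the final form. At the top of the barrier both groups on N2 lean toward O7, one on each face of the carbonyl plane. In the starting form the total of the bond angles around N2 is 360°, at the top of the barrier about 340°, in the final form 358°. C6-O7 runs from 1.21 Å in the starting form to 1.19 Å at the top of the barrier and to 1.21 Å in the final form. In the starting form the contact H2···O1 is 2.1 Å, at the top of the barrier 3.7 Å, in the final form 3.8 Å. The group joined through C4-C6 turns as well. The torsion O1-C4-C6-O7 moves from about 165° in the starting form to 121° at the top of the barrier and to about 150° in the final form. A turn about N2-C5 comes with the motion. Only one of the two ways over the top was computed. At the top of the barrier C6-N2 stands at 1.44 Å; it is 1.36 Å in the starting form and 1.37 Å in the final form. For the axis at the transition state the guess, 1.44 Å, equals what was computed.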